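The forecaster worked from the structures, the bonds that change, the level, the medium and the question asked; no number of the calculation reached it. What it could see is what any reader can see in the reaction as drawn: `FC(F)(F)/[C:9]([CH:8]=[CH2:1])=[CH:4]\CCC/[CH:6]=[CH:3]/F>>FC(F)(F)[C:9]1=[CH:8][CH2:1][C@H:3](F)[C@H:6]2CCC[C@@H:4]12`

As drawn, from left to right, this step is an intramolecular Diels-Alder reaction.

Reading the labels, the open-chain reactant carries a four-carbon unit C1, C8, C9, C4, with double bonds C1-C8 and C9-C4 and the trifluoromethyl group on C9. A further double bond, C3-C6, carries fluorine on C3, and three methylene groups tie C6 back to C4. Two bonds form, C1-C3 and C4-C6. C8-C9 rises to a double bond, while C1-C8, C9-C4 and C3-C6 each drop to a single bond. The drawn product is bicyclic, a six-membered ring fused to a five-membered ring. The three methylene groups end up in the five-membered ring, and the six-membered ring keeps the trifluoromethyl group on its double bond. What no drawing gives is the height of the barrier, the lengths of the forming bonds at the saddle point, or the position of that saddle point along the path.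

The forecaster judged the electronic pairing to be poorly matched. It reasoned that the trifluoromethyl group should weaken the donor ability of the diene, and that fluorine on C3 would leave the dienophile close to unactivated. The forecaster expected an electronically ordinary barrier, brought down somewhat by the tether. On the lengths, the forecaster reasoned that the three-carbon chain should hold C4 and C6 close, so C4-C6 would be the shorter forming bond. It reasoned that fluorine should build electron density on C3 (probably a mistake, since fluorine draws density from its own carbon and its π donation enriches C6 instead) and that its lone pairs would hinder the approach, which would leave C1-C3 the longer forming bond. From those two distances the forecaster concluded that the transition state would be central.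

The calculation can now be taken point by point. Here the level is M06-2X/def2-TZVP//B3LYP-D3(BJ)/def2-SVP in the gas phase, energies are told in electronic energy and a barrier is measured from the reactant at its lowest located minimum, save where something else is named. Across the whole step the calculation arrives at a reaction energy of -43.7 kcal/mol between the reactant and the product, each at its lowest located minimum, in electronic energy at M06-2X/def2-TZVP//B3LYP-D3(BJ)/def2-SVP in the gas phase.

How high is the barrier? The barrier in electronic energy above the reactant at its lowest located minimum in the gas phase, always with the saddle point and the minima on both sides as optimised at B3LYP-D3(BJ)/def2-SVP, comes to 22.1 kcal/mol at B3LYP-D3(BJ)/def2-SVP, 23.8 kcal/mol at M06-2X/6-31G(d), 26.3 kcal/mol at ωB97X-D/def2-SVP, 28.6 kcal/mol at ωB97X-D/def2-TZVP and 26.1 kcal/mol at M06-2X/def2-TZVP. The blind forecast of 27.0 kcal/mol for the barrier in electronic energy above the reactant at its lowest located minimum at M06-2X/def2-TZVP//B3LYP-D3(BJ)/def2-SVP in the gas phase lies 0.9 kcal/mol over the calculated value and counts as a hit. For the first continuum medium, going from the gas phase to the SMD (solvation model based on density) continuum model of acetonitrile at B3LYP-D3(BJ)/def2-SVP, in electronic energy, moves the barrier, counted from the reactant at its lowest located minimum, by 0.3 kcal/mol: the two values count as about the same. For the second, going from the gas phase to the SMD (solvation model based on density) continuum model of toluene at B3LYP-D3(BJ)/def2-SVP, in electronic energy, moves the barrier, counted from the reactant at its lowest located minimum, by 0.2 kcal/mol: the two values count as about the same.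

The saddle point in question has a cis ring fusion. The bond that closes the ring through the tether ends with C4-C6 at 1.55 Å at the product end of the path, and the saddle point has C4-C6 at 2.26 Å at the transition state. The forecast of 2.15 Å for C4-C6 is 0.11 Å shorter than the calculated value and counts as a hit. At the fluorine-bearing carbon, the new bond reaches C1-C3 at 1.53 Å at the product end of the path; its distance at the saddle point is C1-C3 at 2.24 Å at the transition state. The forecast of 2.35 Å for C1-C3 is 0.11 Å longer than the calculated value and counts as a hit. Set side by side, C1-C3 at the transition state, 2.24 Å, and C4-C6, 2.26 Å, are about the same.

For the electronic side of the same structure, the charges are IAO charges and the bond orders are of Wiberg's kind, in the IAO basis, at B3LYP-D3(BJ)/def2-SVP. How far along are the bonds at the saddle point? For the forming pair, the bond order of C1-C3 at the transition state, 0.34, and that of C4-C6, 0.33, are about the same. In the four-carbon unit the saddle point carries C1-C8 with a bond order of 1.53 at the transition state, C8-C9 with a bond order of 1.33 and C9-C4 with a bond order of 1.44. The alkene bearing fluorine contributes C3-C6 with a bond order of 1.49. The two forming bonds have made 34% of their change in bond order on average. At the transition state, C4-C6 and C1-C3 are about equally far along, and along the path the bonds change in one stage. The blind forecast that the transition state would be central does not hold: the saddle point is early.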